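`C/[N:3]=[N+:5](\C)[N-:2]c1cc(F)cc(F)c1.Cl[C:4]#[CH:7]`

Two bonds have to be made, N3-C7 and N2-C4, and the drawing shows where: `C/[N:3]=[N+:5](\C)[N-:2]c1cc(F)cc(F)c1.Cl[C:4]#[CH:7]>>C[N:3]1[N:5](C)[N:2](c2cc(F)cc(F)c2)[C:4](Cl)=[CH:7]1`. Nothing has to break outright. N3 ends up on C7, the alkyne carbon with the hydrogen, and N2 ends up on C4, the carbon with the chlorine. The double bond N3-N5 drops to a single bond, and the triple bond C7-C4 becomes a double bond in the product. On the left, the nitrogen chain has a formal plus on N5 and a formal minus on N2, with a methyl group on N3, another on N5 and the difluorophenyl group on N2. The product as drawn carries no formal charges and holds a five-membered ring of three nitrogens and two carbons.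

As drawn, from left to right, this step is a 1,3-dipolar cycloaddition of an azimine to an alkyne.

The saddle point and the minima on both sides were optimised at B3LYP-D3(BJ)/def2-SVP. At that saddle point the reacting atoms form a ring of five atoms. Every other level here is a single point on those geometries. How high is the barrier, what does the whole step release, and how far do these numbers differ from one level to the next?

To start with the level of the geometry, energies are given in electronic energy at B3LYP-D3(BJ)/def2-SVP in the gas phase, unless something else is named, and a barrier is counted from the separated molecules. The calculation gives a barrier of 11.6 kcal/mol in electronic energy above the separated molecules at B3LYP-D3(BJ)/def2-SVP in the gas phase. For the whole step it has a reaction energy of -59.7 kcal/mol in electronic energy between the separate, relaxed molecules of the two sides at B3LYP-D3(BJ)/def2-SVP in the gas phase.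

Now the basis set changes and the functional stays. On those geometries the calculation arrives at a barrier of 15.3 kcal/mol in electronic energy above the separated molecules at B3LYP-D3(BJ)/def2-TZVP//B3LYP-D3(BJ)/def2-SVP in the gas phase. Going from B3LYP-D3(BJ)/def2-SVP to B3LYP-D3(BJ)/def2-TZVP//B3LYP-D3(BJ)/def2-SVP, in electronic energy in the gas phase, raises the barrier, counted from the separated molecules, by 3.7 kcal/mol. For the whole step, the same geometries yield a reaction energy of -51.5 kcal/mol in electronic energy between the separate, relaxed molecules of the two sides at B3LYP-D3(BJ)/def2-TZVP//B3LYP-D3(BJ)/def2-SVP in the gas phase.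

Then the basis set goes back to that of the geometry and the functional changes. The computed value is now a barrier of 10.7 kcal/mol in electronic energy above the separated molecules at PBE0-D3(BJ)/def2-SVP//B3LYP-D3(BJ)/def2-SVP in the gas phase. Going from B3LYP-D3(BJ)/def2-SVP to PBE0-D3(BJ)/def2-SVP//B3LYP-D3(BJ)/def2-SVP, in electronic energy in the gas phase, moves the barrier, counted from the separated molecules, by 0.9 kcal/mol, which counts as about the same. For the whole step, the calculation has a reaction energy of -67.6 kcal/mol in electronic energy between the separate, relaxed molecules of the two sides at PBE0-D3(BJ)/def2-SVP//B3LYP-D3(BJ)/def2-SVP in the gas phase.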